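`CN(C)C(=O)c1ccc[c:2](-[c:9]2[n:4][o:5][c:8](=O)[o:7]2)c1`

A benzene ring carries two groups here, meta to each other: a dimethylamide group and a five-membered ring of two carbons, two oxygens and one nitrogen. The benzene carbon C2 holds C9 of that second ring. C9 has N4 and O7 as its ring neighbours, N4 is joined to O5, and O5 and O7 both sit on C8, which also bears a carbonyl oxygen outside the ring.

The reaction as drawn is `CN(C)C(=O)c1ccc[c:2](-[c:9]2[n:4][o:5][c:8](=O)[o:7]2)c1>>CN(C)C(=O)c1ccc[c:2]([N:4]=[C:9]=[O:7])c1.O=[C:8]=[O:5]`.

The step drawn here, read from left to right, is a loss of carbon dioxide from a dioxazolone to an isocyanate (the Lossen type).

Which bonds change? C2-N4 forms. C2-C9 breaks, N4-O5 breaks and C8-O7 breaks. C9-O7 rises to a double bond, and O5-C8 rises to a double bond. The aryl group ends on N4, and C8 leaves with O5 as carbon dioxide.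

That leaves a set of open questions about the saddle point of this step. How high does it stand? From where is its height counted? How far does the number move when the method for the energy changes, or when a continuum surrounds the molecule? And where does the step end?

Take the height first. Unless something else is named, an energy here is an electronic energy at ωB97M-V/def2-TZVP on geometries from B3LYP-D3(BJ)/def2-SVP in the gas phase, and a barrier is counted from the reactant at its lowest located minimum. For this step the calculation finds a barrier in electronic energy above the reactant at its lowest located minimum at ωB97M-V/def2-TZVP//B3LYP-D3(BJ)/def2-SVP in the gas phase that comes to 44.9 kcal/mol.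

Is there another starting point for the count? The path has a minimum of its own at its reactant end. That starting point carries a barrier in electronic energy above the minimum at the reactant end of the path at ωB97M-V/def2-TZVP//B3LYP-D3(BJ)/def2-SVP in the gas phase that comes to 44.9 kcal/mol.

What happens when the structures stay as they are and only the method for the energy is exchanged? With the saddle point and the minima on both sides kept as optimised at B3LYP-D3(BJ)/def2-SVP, the barrier in electronic energy above the reactant at its lowest located minimum in the gas phase comes to 42.1 kcal/mol at B3LYP-D3(BJ)/def2-SVP, 41.1 kcal/mol at B3LYP-D3(BJ)/6-31G(d), 49.6 kcal/mol at M06-2X/def2-TZVP, 49.6 kcal/mol at PBE0-D3(BJ)/def2-SVP and 44.9 kcal/mol at ωB97M-V/def2-TZVP.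

How large is the shift for the two methods at the top of that list? In electronic energy in the gas phase, the change from B3LYP-D3(BJ)/def2-SVP to M06-2X/def2-TZVP//B3LYP-D3(BJ)/def2-SVP raises the barrier, counted from the reactant at its lowest located minimum, by 7.5 kcal/mol. Beside it, in electronic energy in the gas phase, the change from B3LYP-D3(BJ)/def2-SVP to PBE0-D3(BJ)/def2-SVP//B3LYP-D3(BJ)/def2-SVP raises the barrier, counted from the reactant at its lowest located minimum, by 7.5 kcal/mol.

And a surrounding continuum, polar or apolar? For acetonitrile, the two models come first: going from the gas phase to a conductor-like polarizable continuum model of acetonitrile at B3LYP-D3(BJ)/def2-SVP, in electronic energy, moves the barrier, counted from the reactant at its lowest located minimum, by 0.3 kcal/mol, which counts as about the same, and going from the gas phase to the SMD (solvation model based on density) continuum model of acetonitrile at B3LYP-D3(BJ)/def2-SVP, in electronic energy, moves the barrier, counted from the reactant at its lowest located minimum, by 0.5 kcal/mol, which counts as about the same. Toluene comes next: going from the gas phase to a conductor-like polarizable continuum model of toluene at B3LYP-D3(BJ)/def2-SVP, in electronic energy, moves the barrier, counted from the reactant at its lowest located minimum, by 0.2 kcal/mol, which counts as about the same, and going from the gas phase to the SMD (solvation model based on density) continuum model of toluene at B3LYP-D3(BJ)/def2-SVP, in electronic energy, moves the barrier, counted from the reactant at its lowest located minimum, by 0.1 kcal/mol, which counts as about the same.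

Where does the step lead?

The path shows a reaction energy of -45.6 kcal/mol in electronic energy between the minima at the two ends of the path at B3LYP-D3(BJ)/def2-SVP in the gas phase.

The step ends with a reaction energy of -40.6 kcal/mol in electronic energy between the minima at the two ends of the path at ωB97M-V/def2-TZVP//B3LYP-D3(BJ)/def2-SVP in the gas phase.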